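Exam question: how does the step `COC(=O)[C:7]#[N+:2][N-:1]C.CCC[C:5]#[N:3]>>CCC[c:5]1[n:1](C)[n:2][c:7](C(=O)OC)[n:3]1` run, bond by bond, and how high is its barrier?

On the drawn structures, partner A is `C[N-:1][N+:2]#[C:7]C(=O)OC`, which bears N1, N2 and C7, and partner B is `CCC[C:5]#[N:3]`, which bears N3 and C5. On partner A, C7 carries the ester group and is triply bonded to N2, which bears the formal positive charge; N1, next to N2, bears the formal negative charge and a methyl group. On partner B, C5 carries a propyl chain and is triply bonded to N3.

As drawn, from left to right, this step is a 1,3-dipolar cycloaddition of a nitrile imine to a nitrile.

Two bonds must form, C7-N3 and N1-C5, and they close a ring of five atoms. The links already drawn between N1, N2 and C7, and between N3 and C5, all stay in that ring. In the product, C5 keeps the propyl chain, N1 the methyl group and C7 the ester group.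

This leaves several questions open. How long are the new bonds at the saddle point? Which one changes first? Where on the path does the saddle point lie?

The optimised saddle point has lengths of 2.06 Å for C7-N3 and 2.51 Å for N1-C5 at the transition state. The same two bonds end at a C7-N3 distance of 1.36 Å at the product end of the path and an N1-C5 distance of 1.37 Å.

To gauge progress, note that the bond orders are of Wiberg's kind, in the IAO basis and the charges are IAO charges, at B3LYP-D3(BJ)/def2-SVP. The forming bonds show C7-N3 with a bond order of 0.28 at the transition state and N1-C5 with a bond order of 0.13. Of the bonds already present, the calculation has N2-N1 with a bond order of 1.48, C7-N2 with a bond order of 1.96 and N3-C5 with a bond order of 2.69.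

C7-N3 has made 21% of its change in bond order, and N1-C5 has made 10% of its change in bond order. Along the path C7-N3 changes before N1-C5. Along the path the bonds change in one stage, and the transition state is early.

Which partner gives electrons? Partner B has given up 0.07 e of charge at the transition state, and partner A has taken up 0.07 e of charge at the transition state.

What does it cost to bend each partner into shape? In the calculation, partner A takes 14.7 kcal/mol of electronic energy to distort partner A into its transition-state shape at B3LYP-D3(BJ)/def2-SVP in the gas phase. Partner B takes 1.2 kcal/mol of electronic energy to distort partner B into its transition-state shape at B3LYP-D3(BJ)/def2-SVP in the gas phase. Once bent, the partners meet with an electronic interaction energy of -11.0 kcal/mol between the two distorted partners at the transition state at B3LYP-D3(BJ)/def2-SVP in the gas phase.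

For the overall energies, energies are given in electronic energy with zero-point energy at ωB97M-V/def2-TZVP//B3LYP-D3(BJ)/def2-SVP in the gas phase, unless something else is named, and a barrier is counted from the separated molecules. How high is the barrier? The calculation gives a barrier in electronic energy with zero-point energy above the separated molecules at ωB97M-V/def2-TZVP//B3LYP-D3(BJ)/def2-SVP in the gas phase that comes to 9.9 kcal/mol. And where does the step end? The computed path closes with a reaction energy in electronic energy with zero-point energy between the separate, relaxed molecules of the two sides at ωB97M-V/def2-TZVP//B3LYP-D3(BJ)/def2-SVP in the gas phase that comes to -78.7 kcal/mol.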